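A: The forecaster looked at `C1C(c2ccc(NCc3cccc([c:1]3[O-:3])C)cc2)CCCC1.[Br:6][CH2:4]C=C>>c1(ccc(cc1)NCc1[c:1]([O:3][CH2:4]C=C)c(ccc1)C)C1CCCCC1.[Br-:6]`. It reasoned that O3 would attack C4 and that bromide would leave in a single step.

B: What is the step as drawn?

A: As drawn, the step is a substitution of halide by an aryloxide.

B: Which bonds are involved?

A: O3-C4 forms and C4-Br6 breaks.

B: What did the forecaster make of the surroundings of O3?

A: The forecaster judged that the charge on O3 would spread into the ring. It reasoned that the nitrogen-hydrogen of the aminomethyl arm could sit next to O3 and would have to be partly loosened as O3 turned toward C4. That should raise the barrier.

B: Was anything expected to pull the other way?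

A: The forecaster expected the open allylic carbon and the neighbouring vinyl group to stabilise the arrangement at C4. It judged bromide a good leaving group too.

B: And the look of the transition state?

A: The forecaster expected a clearly exothermic step from the strong new carbon-oxygen bond and the stable bromide ion. It concluded that the transition state should be somewhat early to central. The C4-Br6 bond should be stretched, and the forming O3-C4 bond should be long, well beyond a finished ether bond.

B: What stands behind the numbers?

A: The source of the geometries and energies is OrbMol v2 (a neural network potential). Counting starts at the complex of the two partners, in gas-phase free energy (Grimme's treatment of low modes, at 298 K and 1 atm), if nothing else is said.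

B: How high is the step?

A: The calculation arrives at a barrier of 13.8 kcal/mol. The blind guess of 13.0 kcal/mol for the barrier lies 0.8 kcal/mol under the calculated value. A single starting conformer lies behind the barrier.

B: What do the bonds look like at the transition state?

A: The charges and the Wiberg bond orders stem from GFN2-xTB. The saddle point carries a bond order of 0.28 for O3-C4 in the transition structure and a bond order of 0.47 for C4-Br6. The ring bond to O3 appears with a bond order of 1.27 for C1-O3.

B: Where does the charge go?

A: The substrate has given up charge at the transition state, and the allyl bromide has taken up charge at the saddle point.

B: Now C4-Br6 in ångström.

A: The reactant shows C4-Br6 at 1.98 Å at the reactant end of the path, and the saddle point shows C4-Br6 of length 2.45 Å at the saddle point. The guess of 2.35 Å for C4-Br6 is 0.10 Å shorter than the calculated value.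

B: And the new bond?

A: The product has O3-C4 of length 1.45 Å at the path's end, and the computed saddle point shows O3-C4 of length 2.10 Å at the transition state. The guess of 2.03 Å for O3-C4 is 0.07 Å shorter than the calculated value. The potential aims to copy ωB97M-V in def2-TZVPD.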